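The bonds to make and break stand in this reaction: `[CH:7]#[N+:5][S-:9].C[C:3](c1cccc(OC(F)(F)F)c1)=[O:2]>>C[C@:3]1(c2cccc(OC(F)(F)F)c2)[CH:7]=[N:5][S:9][O:2]1`. C7-C3 forms. S9-O2 forms. I read no drawn bond as broken outright. C3-O2 drops to a single bond. C7-N5 goes from triple to double in the drawing. Now the partners. One carries a formal plus on N5 and a formal minus on S9, with N5 between C7 and S9. The other has C3 bonded to a methyl group, to O2 and to an aryl ring with a trifluoromethoxy group in the meta position. The drawn product has a five-membered ring. That ring runs C3, C7, N5, S9, O2 and back to C3. C3 ends with four different groups on it.

As drawn, from left to right, this step is a 1,3-dipolar cycloaddition of a nitrile sulfide to a carbonyl group. This way round is one of two ways in which these two partners could add; calculation alone does not settle which way such partners take in an experiment.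

How high is the saddle point above the complex of the two partners? Does one number describe it, or does each kind of energy carry its own? Where does the step end? I take these in turn.

Before any number, I fix the convention: unless the sentence names something else, read every energy as electronic energy at ωB97M-V/def2-TZVP on geometries from B3LYP-D3(BJ)/def2-SVP in the gas phase and every barrier as measured from the complex of the two partners. I start from the bare electronic energy, and the calculation finds a barrier of 26.7 kcal/mol in electronic energy above the complex of the two partners at ωB97M-V/def2-TZVP//B3LYP-D3(BJ)/def2-SVP in the gas phase. With zero-point energy counted, the same saddle point carries a barrier of 27.3 kcal/mol in electronic energy with zero-point energy above the complex of the two partners at ωB97M-V/def2-TZVP//B3LYP-D3(BJ)/def2-SVP in the gas phase. In enthalpy I write down a barrier of 26.1 kcal/mol in enthalpy above the complex of the two partners at ωB97M-V/def2-TZVP//B3LYP-D3(BJ)/def2-SVP in the gas phase. Now free energy, harmonic, and I commit to a barrier of 28.6 kcal/mol in free energy (harmonic, 1 atm) above the complex of the two partners at ωB97M-V/def2-TZVP//B3LYP-D3(BJ)/def2-SVP in the gas phase.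

The treatment of low modes after Grimme gives each vibration an entropy between that of a harmonic oscillator and that of a free rotor, closer to the rotor the softer the vibration, and it leaves zero-point energy and enthalpy harmonic. With that treatment I get a barrier of 28.4 kcal/mol in free energy (low modes after Grimme, 1 atm) above the complex of the two partners at ωB97M-V/def2-TZVP//B3LYP-D3(BJ)/def2-SVP in the gas phase.

Standard state comes next. Harmonic, the molar state carries a barrier of 28.6 kcal/mol in free energy (harmonic, 1 M) above the complex of the two partners at ωB97M-V/def2-TZVP//B3LYP-D3(BJ)/def2-SVP in the gas phase. With low modes after Grimme, it carries a barrier of 28.4 kcal/mol in free energy (low modes after Grimme, 1 M) above the complex of the two partners at ωB97M-V/def2-TZVP//B3LYP-D3(BJ)/def2-SVP in the gas phase.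

Where the step ends is the last question. The calculation returns a reaction energy of -15.6 kcal/mol in electronic energy between the minima at the two ends of the path at ωB97M-V/def2-TZVP//B3LYP-D3(BJ)/def2-SVP in the gas phase. It also returns a reaction energy of -2.3 kcal/mol in electronic energy between the minima at the two ends of the path at B3LYP-D3(BJ)/def2-SVP in the gas phase.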